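I start with the drawing. The hydrogen member is `[CH:5]#[N+:3][CH2-:8].COC(=O)C[C:1]#[CH:9]>>COC(=O)C[C:1]1=[CH:9][CH2:8][N:3]=[CH:5]1`. In the one partner, N3 stands between C5 and C8. C5 carries a hydrogen, and C8 is a methylene end. In the other partner, C1 and C9 share a triple bond. C9 carries a hydrogen. C1 carries the arm with the ester group, and a methylene separates that group from C1. Two bonds form: C5-C1 and C8-C9. The product holds a five-membered ring.

Now the other member. Its partner is `[CH2-:8][N+:3]#[C:5]c1ccccc1`, and the second molecule stays as it was. I see one change. A phenyl ring replaces the hydrogen on C5. C5 is one end of the new bond C5-C1, and the change sits directly on a reacting atom. C8 stands two bonds away from C5, with N3 between them. The arm on C1 faces the new group across the forming bond.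

What should that do to the barrier? The forecaster reasoned that the ring would conjugate with the ylide system and stabilise the starting molecule. It reasoned that bending at C5 would give up much of that gain on the way to the transition state. It also expected the ring to stand in the way as C5 approached C1. The forecaster concluded that the hydrogen member would have the lower barrier, and it judged how wide the gap would be.

Energies are given in electronic energy at ωB97M-V/def2-TZVP//B3LYP-D3(BJ)/def2-SVP in the gas phase and a barrier is counted from the separated molecules, unless something else is named. The blind forecast that the hydrogen member would have the lower barrier does not hold: the barrier in electronic energy above the separated molecules at ωB97M-V/def2-TZVP//B3LYP-D3(BJ)/def2-SVP in the gas phase for the phenyl member, 5.4 kcal/mol, is lower than that for the hydrogen member, 7.4 kcal/mol.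

Next, the size of the difference. The blind forecast of 3.0 kcal/mol for the gap by which the hydrogen member would lie below the other, both barriers taken in electronic energy above the separated molecules at ωB97M-V/def2-TZVP//B3LYP-D3(BJ)/def2-SVP in the gas phase, came out 5.0 kcal/mol too large. I write the result down plainly: the barrier in electronic energy above the separated molecules at ωB97M-V/def2-TZVP//B3LYP-D3(BJ)/def2-SVP in the gas phase of the phenyl member lies 2.0 kcal/mol below that of the hydrogen member.

Now I look at each transition state. The phenyl ring stands on C5. The bond to ask about is C5-C1, with C8-C9 beside it. I take the hydrogen member's two distances. C5-C1 at the transition state of the hydrogen member, 2.45 Å, and C8-C9, 2.44 Å, are about the same. I do the same for the phenyl member. C5-C1 at the transition state of the phenyl member, 2.44 Å, and C8-C9, 2.46 Å, are about the same.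

How far has each bond come? By bond order is meant the Wiberg bond order in the IAO basis, at B3LYP-D3(BJ)/def2-SVP. I go member by member. C8-C9 and C5-C1 are about equally far along at the transition state of the hydrogen member. Then the other one: C8-C9 and C5-C1 are about equally far along at the transition state of the phenyl member. I set the two side by side: the two members are about the same in the C5-C1 distance, the C8-C9 distance, the share of its change in bond order that C5-C1 has made and the share of its change in bond order that C8-C9 has made, all at the transition state.

Where on the path do these saddle points stand? The transition state is early in both members.

Where does the step end? Both products hold the ring I drew at the start. The reaction energy in electronic energy between the separate, relaxed molecules of the two sides at ωB97M-V/def2-TZVP//B3LYP-D3(BJ)/def2-SVP in the gas phase for the hydrogen member, -96.7 kcal/mol, and that for the phenyl member, -97.3 kcal/mol, are about the same.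

I finish with the barriers at the level of the optimised structures. The barrier in electronic energy above the separated molecules at B3LYP-D3(BJ)/def2-SVP in the gas phase for the phenyl member, 1.9 kcal/mol, is lower than that for the hydrogen member, 5.2 kcal/mol.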